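Notes for later, straight off the drawing `[BH3-:1][NH3+:8].CC[C:4](C(F)(F)F)=[O:9]>>[BH2:1][NH2:8].CC[C@@H:4](C(F)(F)F)[OH:9]`. A trifluoromethyl group and an ethyl group sit on C4, the carbonyl carbon of the ketone, and O9 is the carbonyl oxygen. The ethyl group joins C4 through its methylene carbon, and the trifluoromethyl carbon holds three fluorines. The other molecule is ammonia borane: B1 and N8 are joined directly, and each carries three hydrogens. H1 is one of the three on B1, and H8 is one of the three on N8. As drawn, B1 has a formal negative charge and N8 a formal positive one. Neither molecule contains a ring. Two hydrogens cross from ammonia borane to the carbonyl group in this one drawn step. On the boron side, B1-H1 breaks and H1-C4 forms. On the nitrogen side, H8-N8 breaks and H8-O9 forms. C4-O9 drops to a single bond. C4 now bears the former H1 and is a stereocentre, drawn as one enantiomer, while O9 now bears the former H8 as a hydroxyl group. B1 and N8 now bear two hydrogens each and no formal charges. This reaction's class has a card (the numbers of one class's reactions, counted together), which rests on 41 reactions of our own computing; each is, as drawn, a transfer of two hydrogens from an amine borane to a carbonyl group; all of them pair ammonia borane with an aldehyde whose formyl group stands on a saturated carbon, or a ketone, or an amine borane with formaldehyde, an aldehyde whose formyl group stands on a saturated carbon, or a ketone; in all they have 8 to 11 non-hydrogen atoms. At ωB97M-V/def2-TZVP//B3LYP-D3(BJ)/def2-SVP in the gas phase, all energies are electronic; a barrier counts from the separated molecules. On the card the middle eight tenths of the barriers run from 1.3 kcal/mol to 7.8 kcal/mol, around a median of 3.4 kcal/mol. With each member left out in turn, the median of the others misses its barrier by 2.3 kcal/mol on the mean and comes within two kcal/mol for 46% of them. Made without this reaction, the estimate is 3.6 kcal/mol. This reaction's calculated barrier is 0.3 kcal/mol. Against the card's middle eight tenths this barrier lies under the span's lower end. Estimate and calculation lie 3.3 kcal/mol apart, the estimate too high; on the mean the card errs by 2.3 kcal/mol, so this miss is the larger. At the saddle point, eight of ten of the card's reactions show H8-O9 at 1.31 Å to 1.44 Å; estimate 1.38 Å, calculation 1.42 Å; eight of ten of the card's reactions show H1-C4 at 1.37 Å to 1.42 Å; estimate 1.40 Å, calculation 1.42 Å; eight of ten of the card's reactions show H8-N8 at 1.11 Å to 1.18 Å; estimate 1.14 Å, calculation 1.12 Å; eight of ten of the card's reactions show B1-H1 at 1.35 Å to 1.38 Å; estimate 1.36 Å, calculation 1.36 Å.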